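What stands on and next to the reacting atoms can be read straight from the drawing: `C/[CH:7]=[S+:4]/[O-:9].FC(F)[C:5]1=[CH:3]CCCC1>>C[C@H:7]1[S:4][O:9][C@@:5]2(C(F)F)CCCC[C@@H:3]12`. As drawn, from left to right, this step is a 1,3-dipolar cycloaddition of a sulfine (a thiocarbonyl oxide) to an alkene. The ring that holds the reacting double bond sits under the dipole's middle atom, and the group on that ring's reacting carbon points away from that atom; this sulfine has two forms, and this step starts from the one with the larger group on carbon across from the oxygen; its barrier and reaction energy count from that form alone. On the sulfine, C7 carries a methyl group and one hydrogen and is double-bonded to S4. S4 bears the formal positive charge, and O9, bonded to S4, bears the formal negative charge. The alkene partner is a cyclohexene with a difluoromethyl group on C5. C5 also carries a ring methylene, while C3 carries one hydrogen and a ring methylene. Two bonds form: C7-C3 joins the methyl-bearing carbon of the sulfine to the alkene carbon with the hydrogen, and O9-C5 joins the oxygen to the alkene carbon with the difluoromethyl group. C7-S4 drops to a single bond, and C3-C5 drops to a single bond. The formal charges on S4 and O9 are gone in the product. Its five-membered ring holds C7, S4, O9, C5 and C3, and it shares C3-C5 with the six-membered ring. C3, C5 and C7 are stereocentres as drawn. The geometries are those optimised in the gas phase, and a solvent model enters by single-point energies on them; a barrier is counted from the separated molecules; the level is B3LYP-D3(BJ)/def2-SVP throughout, and the kind of energy is electronic. This step's barrier stands at 6.6 kcal/mol in the gas phase and at 10.5 kcal/mol in a conductor-like polarizable continuum model of acetonitrile: a change of +3.9 kcal/mol. In the class as counted, 492 steps, the median shift of the barrier is +2.5 kcal/mol; eight of ten lie between +1.2 kcal/mol and +3.6 kcal/mol; this step, itself not counted, lies above that span. With a further step of the class in view, add 2.5 kcal/mol to the value in the gas phase, and the result estimates that step's barrier in the conductor-like model of acetonitrile; the margin that goes with the estimate is 1.3 kcal/mol, the farthest that the span runs from its median; the margin is on the shift alone, not on how true the continuum model is; more than half of the median shift is margin here (1.3 kcal/mol of 2.5 kcal/mol): the direction carries to a further step, the size much less so. Taking this step as the case, 6.6 kcal/mol plus 2.5 kcal/mol is 9.1 kcal/mol; in the conductor-like model of acetonitrile the calculation finds 10.5 kcal/mol, a distance of 1.4 kcal/mol, outside the margin; the barrier in the gas phase, left as it is, lies 3.9 kcal/mol from the value computed in the conductor-like model of acetonitrile. A basis as small as def2-SVP describes oxidised sulfur poorly. With the geometries unchanged, a better level, ωB97M-V/def2-TZVP, gives this step a gas-phase barrier of 19.2 kcal/mol.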